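What do the drawn structures alone tell? In `CO[c:4]1[cH:3][cH:7]o[cH:2]1` a methoxy group sits on C4, the ring carbon next to C2, while C3 and C7 carry only hydrogen. In `COC[CH:5]=[O:6]` the carbonyl carbon C5 bears a methoxymethyl group and is doubly bonded to O6. The product `COC[C@@H:5]1[C@H:2]2O[C@H:7]([CH:3]=[C:4]2OC)[O:6]1` shows what must happen: C2-C5 forms and C7-O6 forms, and the furan oxygen ends up as a bridge. The reacting atoms close a ring of six atoms at the transition state, in the endo arrangement.

How high would one put the climb without a calculation? The forecaster reasoned that the furan ring has to give up its cyclic stabilisation on the way. It thought that this should push the barrier up and eat into the energy released. The forecaster argued that trading the carbonyl pi bond for two sigma bonds should pay. It expected the methoxy group to feed electron density toward C2 and to ease the approach of C5 somewhat. The aldehyde was thought to be only moderately activated by its substituent.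

Before any energy is quoted, its convention has to be known: what follows is electronic energy at ωB97M-V/def2-TZVP on geometries from B3LYP-D3(BJ)/def2-SVP in the gas phase wherever nothing else is named, with each barrier counted from the separated molecules. For this saddle point the calculation yields a barrier of 16.4 kcal/mol in electronic energy above the separated molecules at ωB97M-V/def2-TZVP//B3LYP-D3(BJ)/def2-SVP in the gas phase. On the height of the climb, the blind forecast of 29.0 kcal/mol for the barrier in electronic energy above the separated molecules at ωB97M-V/def2-TZVP//B3LYP-D3(BJ)/def2-SVP in the gas phase lies 12.6 kcal/mol over the calculated value. And the energy balance of the two sides? The blind forecast of -7.0 kcal/mol for the reaction energy in electronic energy between the separate, relaxed molecules of the two sides at ωB97M-V/def2-TZVP//B3LYP-D3(BJ)/def2-SVP in the gas phase is exactly the calculated value and counts as a hit.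

From where else can the count start? The two partners form a complex, and from that zero the same saddle point has a barrier of 23.6 kcal/mol in electronic energy above the complex of the two partners at ωB97M-V/def2-TZVP//B3LYP-D3(BJ)/def2-SVP in the gas phase.

What do other levels make of the same geometries? Side by side, on the geometries optimised at B3LYP-D3(BJ)/def2-SVP, the saddle point's and those of the minima on both sides, the barrier in electronic energy above the separated molecules in the gas phase comes to 14.2 kcal/mol at B3LYP-D3(BJ)/def2-SVP, 12.8 kcal/mol at B3LYP-D3(BJ)/6-31G(d), 17.8 kcal/mol at M06-2X/def2-TZVP, 18.8 kcal/mol at ωB97X-D/def2-TZVP and 16.4 kcal/mol at ωB97M-V/def2-TZVP.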